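What sits at the reacting atoms, read off the drawing: `[CH:6]#[N+:2][NH-:5].CC/[CH:7]=[CH:4]\C>>CC[C@H:7]1[NH:5][N:2]=[CH:6][C@H:4]1C`. The step drawn here, read from left to right, is a 1,3-dipolar cycloaddition of a nitrile imine to an alkene.

The nitrile imine, `[CH:6]#[N+:2][NH-:5]`, is a chain of three atoms, C6, N2 and N5, with no carbon substituent anywhere on it. C6 is the terminal carbon and bears one hydrogen, and a triple bond joins it to N2. N2 bears no hydrogen and carries the formal plus charge. N5 hangs on N2 by a single bond, bears one hydrogen and carries the formal minus charge. So each end of the chain has a hydrogen as its one substituent.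

The alkene, `CC/[CH:7]=[CH:4]\C`, is an uncharged open-chain pentene. C4 and C7 are the two carbons of its double bond, and each bears one hydrogen. C4 carries a methyl group, C7 carries an ethyl group, and the two groups are drawn cis across the double bond. Neither alkene carbon bears a heteroatom.

Two bonds must form. C6-C4 is a new bond, joining the carbon end of the chain to the methyl-bearing alkene carbon. N5-C7 is a new bond, joining the nitrogen end of the chain to the ethyl-bearing alkene carbon. C6-N2 drops to a double bond. C4-C7 drops to a single bond. At the saddle point the reacting atoms C4, C6, N2, N5 and C7 form a ring of five atoms.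

The product, `CC[C@H:7]1[NH:5][N:2]=[CH:6][C@H:4]1C`, is an uncharged five-membered ring of three carbons and two nitrogens. C6 and N5 each still bear their hydrogen, and C4 and C7 are now stereocentres, carrying the methyl and the ethyl group.

Counted from the separated molecules: electronic energies, gas phase, geometries from B3LYP-D3(BJ)/def2-SVP throughout. +3.4 kcal/mol: by so much this step's barrier moves from B3LYP-D3(BJ)/def2-SVP, 6.2 kcal/mol, to ωB97M-V/def2-TZVP, 9.6 kcal/mol. For that change the class's median is +3.7 kcal/mol over 173 steps computed alike; eight of ten lie between +3.0 kcal/mol and +5.3 kcal/mol; this step lies inside that span. Add the class's median to a barrier at B3LYP-D3(BJ)/def2-SVP: in eight of ten or more of these steps the sum lay within 1.6 kcal/mol of the barrier at ωB97M-V/def2-TZVP; on a next step of the class allow for as much. This step's own sum, 9.9 kcal/mol, misses its barrier at ωB97M-V/def2-TZVP by 0.3 kcal/mol: within the allowance; with nothing added the two barriers lie 3.4 kcal/mol apart; this step is itself among the 173 steps counted.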